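The structures come first: `[CH3:9][OH:7].COC[N:6]=[CH2:2]>>[CH2:9]=[O:7].COC[NH:6][CH3:2]`.

As drawn, from left to right, this step is an uncatalysed transfer of two hydrogens from an alcohol to an imine.

Which groups sit on the reacting atoms? The alcohol methanol, `[CH3:9][OH:7]`, has three hydrogens on C9, H9 among them, and H7 on O7. The imine `[CH2:2]=[N:6]COC` has a methylene end, C2, doubly bonded to N6, and N6 bears a methoxymethyl group.

Which bonds change? H9-C9 and O7-H7 break; H9-C2 and H7-N6 form.

What is new in the products `[CH2:9]=[O:7]` and `[CH3:2][NH:6]COC`? C9-O7 rises to a double bond, giving formaldehyde. C2-N6 drops to a single bond, and C2 now bears three hydrogens as a methyl group, while N6 bears the former H7 beside its methyl and methoxymethyl groups.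

Barriers from the separated molecules, in electronic energy, in the gas phase, on geometries optimised at B3LYP-D3(BJ)/def2-SVP.

This step's barrier is 19.0 kcal/mol at B3LYP-D3(BJ)/def2-SVP and 24.4 kcal/mol at B3LYP-D3(BJ)/def2-TZVP: it moves by +5.4 kcal/mol. The 92 steps of its class computed alike show +5.8 kcal/mol in the median for that change, eight of ten between +5.0 kcal/mol and +6.7 kcal/mol: this step lies inside that span. For a next step of this class computed alike, add the class's median to its barrier at B3LYP-D3(BJ)/def2-SVP and allow 0.9 kcal/mol either way for the barrier at B3LYP-D3(BJ)/def2-TZVP: of the steps counted, eight of ten or more bear that out. Taken as it is, this step's barrier at B3LYP-D3(BJ)/def2-SVP misses the one at B3LYP-D3(BJ)/def2-TZVP by 5.4 kcal/mol; with the median added the sum reads 24.8 kcal/mol and misses by 0.4 kcal/mol: within the allowance. This step is one of the 92 steps counted.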